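`C=C(C)/[CH:4]=[CH:3]\[CH:9]=[CH:1]/[CH2:2]C(F)(F)F`

H2-C4 forms in the reaction `C=C(C)/[CH:4]=[CH:3]\[CH:9]=[CH:1]/[CH2:2]C(F)(F)F>>C=C(C)[CH2:4]/[CH:3]=[CH:9]\[CH:1]=[CH:2]\C(F)(F)F`. In the same step, H2-C2 breaks. C2 carries the trifluoromethyl group and C4 the isopropenyl group, and the chain C2, C1, C9, C3, C4 joins the two carbons between which H2 travels. C2-C1 rises to a double bond and C9-C3 rises to a double bond. In the same step, C1-C9 drops to a single bond and C3-C4 drops to a single bond. The step drawn here, read from left to right, is a [1,5]-sigmatropic hydrogen shift. How high is the saddle point that separates the two minima? Does one number describe it, or does the number depend on the kind of energy and on the level of theory? And where does the step end relative to its start?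

Unless something else is named, an energy here is an electronic energy at ωB97M-V/def2-TZVP on geometries from B3LYP-D3(BJ)/def2-SVP in the gas phase, and a barrier is counted from the reactant at its lowest located minimum. The step faces a 38.4 kcal/mol barrier in electronic energy above the reactant at its lowest located minimum at ωB97M-V/def2-TZVP//B3LYP-D3(BJ)/def2-SVP in the gas phase. This bare electronic energy is the start of a ladder of kinds of energy. Zero-point energy is the vibrational energy that a molecule retains even at absolute zero. With it, the step faces a 34.5 kcal/mol barrier in electronic energy with zero-point energy above the reactant at its lowest located minimum at ωB97M-V/def2-TZVP//B3LYP-D3(BJ)/def2-SVP in the gas phase. The next rung is a 34.1 kcal/mol barrier in enthalpy above the reactant at its lowest located minimum at ωB97M-V/def2-TZVP//B3LYP-D3(BJ)/def2-SVP in the gas phase. Free energy stands above that rung on the ladder, and it comes in two forms here. Its plain form is a 35.8 kcal/mol barrier in free energy (harmonic, 1 atm) above the reactant at its lowest located minimum at ωB97M-V/def2-TZVP//B3LYP-D3(BJ)/def2-SVP in the gas phase. With the low modes treated separately, the step has a 35.2 kcal/mol barrier in free energy (low modes after Grimme, 1 atm) above the reactant at its lowest located minimum at ωB97M-V/def2-TZVP//B3LYP-D3(BJ)/def2-SVP in the gas phase. The standard state is the last variable on the ladder. For the other standard state, the plain form comes to a 35.8 kcal/mol barrier in free energy (harmonic, 1 M) above the reactant at its lowest located minimum at ωB97M-V/def2-TZVP//B3LYP-D3(BJ)/def2-SVP in the gas phase. The second form comes to a 35.2 kcal/mol barrier in free energy (low modes after Grimme, 1 M) above the reactant at its lowest located minimum at ωB97M-V/def2-TZVP//B3LYP-D3(BJ)/def2-SVP in the gas phase.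

The same ladder can also be walked at the level of the geometries, where each rung appears as a shift from the electronic energy. For the first rung, going from electronic energy to electronic energy with zero-point energy at B3LYP-D3(BJ)/def2-SVP in the gas phase lowers the barrier, counted from the reactant at its lowest located minimum, by 3.9 kcal/mol. For the second, going from electronic energy to enthalpy at B3LYP-D3(BJ)/def2-SVP in the gas phase lowers the barrier, counted from the reactant at its lowest located minimum, by 4.3 kcal/mol. Among the free energies, going from electronic energy to free energy (harmonic, 1 atm) at B3LYP-D3(BJ)/def2-SVP in the gas phase lowers the barrier, counted from the reactant at its lowest located minimum, by 2.6 kcal/mol, and going from electronic energy to free energy (low modes after Grimme, 1 atm) at B3LYP-D3(BJ)/def2-SVP in the gas phase lowers the barrier, counted from the reactant at its lowest located minimum, by 3.2 kcal/mol.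

The next question concerns the method alone, so the structures stay fixed and the energy is evaluated anew. On the geometries optimised at B3LYP-D3(BJ)/def2-SVP, the saddle point's and those of the minima on both sides, the barrier in electronic energy above the reactant at its lowest located minimum in the gas phase comes to 36.3 kcal/mol at B3LYP-D3(BJ)/def2-SVP, 38.3 kcal/mol at M06-2X/6-31G(d), 34.0 kcal/mol at PBE0-D3(BJ)/def2-SVP, 37.9 kcal/mol at ωB97X-D/6-311+G(d,p) and 38.4 kcal/mol at ωB97M-V/def2-TZVP. Each of the other methods can then be set against the level of the geometries. For the first of them, in electronic energy in the gas phase, the change from B3LYP-D3(BJ)/def2-SVP to M06-2X/6-31G(d)//B3LYP-D3(BJ)/def2-SVP raises the barrier, counted from the reactant at its lowest located minimum, by 2.0 kcal/mol. For the second, in electronic energy in the gas phase, the change from B3LYP-D3(BJ)/def2-SVP to PBE0-D3(BJ)/def2-SVP//B3LYP-D3(BJ)/def2-SVP lowers the barrier, counted from the reactant at its lowest located minimum, by 2.3 kcal/mol. For the third, in electronic energy in the gas phase, the change from B3LYP-D3(BJ)/def2-SVP to ωB97X-D/6-311+G(d,p)//B3LYP-D3(BJ)/def2-SVP raises the barrier, counted from the reactant at its lowest located minimum, by 1.6 kcal/mol.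

The step has a 1.7 kcal/mol reaction energy in electronic energy between the minima at the two ends of the path at ωB97M-V/def2-TZVP//B3LYP-D3(BJ)/def2-SVP in the gas phase. The path has a 2.5 kcal/mol reaction energy in electronic energy between the minima at the two ends of the path at B3LYP-D3(BJ)/def2-SVP in the gas phase.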